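`CCC(=O)[C:6]1=[CH:5]CCC[C@H:3]1[N:8]=[N+:9]=[N-:2]`

Take N2-C5, the bond to be made, and N8-C3, the bond to be broken, in this reaction: `CCC(=O)[C:6]1=[CH:5]CCC[C@H:3]1[N:8]=[N+:9]=[N-:2]>>CCC(=O)[C:6]1=[CH:3]CCC[C@@H:5]1[N:2]=[N+:9]=[N-:8]`.

The step drawn here, read from left to right, is a [3,3]-sigmatropic shift of an allylic azide (Winstein rearrangement). The two sides of this step are mirror images of one molecule, which a drawing without stereo marks does not show: the step is degenerate.

What do you see on the left? You see a cyclohexene, a ring of six carbons with one double bond, and it bears an azide group and a ketone group. C6 and C5 are the two alkene carbons. C6 has no hydrogen and carries the ketone group, whose carbonyl carbon bears an ethyl group on its other side. C5 carries one hydrogen. Where is the azide? It stands on C3, the ring neighbour of C6 that lies opposite C5, and C3 carries one hydrogen as well. The chain is bound through N8, with N9 in the middle and N2 as the free end. Three methylene groups link C3 to C5 around the rest of the ring.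

And on the right? The alkene carbons are C6 and C3, with one hydrogen on C3. The azide stands on C5, bound through N2, with N9 in the middle and N8 as the free end. Within the ring, C3-C6 rises to a double bond and C6-C5 drops to a single bond.

Each reaction energy is taken between the reactant and the product, each at its lowest located minimum; only the level of the energy changes: the geometries are those of B3LYP-D3(BJ)/def2-SVP; the energies are electronic, in the gas phase. For this step the calculation gives a reaction energy of 0.0 kcal/mol at B3LYP-D3(BJ)/def2-SVP and of -0.1 kcal/mol at ωB97M-V/def2-TZVP; the shift is -0.1 kcal/mol. Among the 108 steps counted for this class, the shift has its median at -1.6 kcal/mol; -2.5 kcal/mol to -0.5 kcal/mol holds eight of ten; this step is not among those counted; it lies over that span. On a further step of the class, take 1.6 kcal/mol off its reaction energy at B3LYP-D3(BJ)/def2-SVP to estimate the one at ωB97M-V/def2-TZVP, with a margin of 1.1 kcal/mol, that span's farthest reach from its median; such a margin covers the move from one level to the other and says nothing of the error left at the second. This step by the rule: 0.0 kcal/mol less 1.6 kcal/mol comes to -1.6 kcal/mol; the value computed at ωB97M-V/def2-TZVP is -0.1 kcal/mol; the difference, 1.5 kcal/mol, is outside the margin.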